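The problem as set concerns the cleavage of a four-membered lactam ring into an enol and an isocyanic acid fragment: `C[C:2]1(C)[NH:6][C:9](=O)[C@@H:4]1O>>C[C:2](C)=[CH:4]O.O=[C:9]=[NH:6]`. How high is the barrier above the reactant, and where between reactant and products does the transition state stand? The convention for the answer is given next. Bond orders (Wiberg, IAO basis) and IAO charges are ours, at B3LYP-D3(BJ)/def2-SVP on the geometries of the RGD1 data set. The saddle point and the energies are that set's own: electronic energies at B3LYP-D3/TZVP in the gas phase, each side as the set optimised it, each molecule on its own. The set assigned the saddle point to this reaction with a trained classifier, and it reports no path followed from it at a DFT level.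

The solution begins with the drawn structures. In the reactant `C[C:2]1(C)[NH:6][C:9](=O)[C@@H:4]1O`, the atoms C2, C4, C9 and N6 make up a ring of four; C2 carries two methyl groups, C4 a hydroxyl group, and C9 is the carbonyl carbon. In the products `C[C:2](C)=[CH:4]O` and `O=[C:9]=[NH:6]`, that ring is gone. C4-C9 breaks and C2-N6 breaks. C2-C4 rises to a double bond, and N6-C9 rises to a double bond. The reacting atoms form a ring of four atoms at the saddle point.

Two questions remain: how far each breaking bond is stretched at the saddle point, and what the climb costs. The forecaster reasoned that the two methyl groups on C2 would stabilise charge or radical character there as C2-N6 lengthens. It reasoned that N6 should be the better leaving partner, so that C2-N6 would be the more stretched of the two bonds. The forecaster thought that the amide stabilisation of the reactant would have to be given up, and it expected a costly barrier for that reason.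

At the optimised saddle point the geometry has 1.65 Å for C4-C9 and 2.37 Å for C2-N6 at the transition state. On the carbon-carbon distance, the forecast of 1.95 Å for C4-C9 came out 0.30 Å too long. The forecast of 2.20 Å for C2-N6 came out 0.17 Å too short. The bond orders put the two bonds on one scale: C4-C9 stands at 21% of its change in bond order, and C2-N6 stands at 74% of its change in bond order. At the transition state, C4-C9 is less advanced than C2-N6. Over both, the two breaking bonds have made 48% of their change in bond order on average at the transition state, and this is a central transition state.

Now the energies. The calculation finds a 41.8 kcal/mol barrier above the reactant. As to its height, the blind forecast of 52.0 kcal/mol for the barrier came out 10.2 kcal/mol too high. The two sides are separated by a 5.0 kcal/mol reaction energy. For the back reaction there is a 36.7 kcal/mol reverse barrier above the separate products.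

The answer: a barrier of 41.8 kcal/mol above the reactant at B3LYP-D3/TZVP; a central transition state.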